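`COC[C@@H:8]([CH:4]=[CH2:7])[N+:9](C)(C)[O-:1]`

The nitrogen N9 in `COC[C@@H:8]([CH:4]=[CH2:7])[N+:9](C)(C)[O-:1]>>COC/[CH:8]=[CH:4]\[CH2:7][O:1][N:9](C)C` carries two methyl groups and the oxygen O1, with a formal positive charge on N9 and a formal negative charge on O1. The third carbon on N9 is C8, which bears one hydrogen, a methoxymethyl group and a vinyl group. The inner carbon of that vinyl group is C4 and its methylene end is C7. The drawing on the right keeps the two methyl groups on the nitrogen and the nitrogen-oxygen bond, and the formal charges are gone. O1 now stands between N9 and C7, and the methoxymethyl group stays on C8. C7-O1 forms and C8-N9 breaks. C7-C4 drops to a single bond, and C4-C8 rises to a double bond.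

As drawn, from left to right, this step is a [2,3]-Meisenheimer rearrangement of an allylic amine oxide.

The saddle point and the minima on both sides were optimised at B3LYP-D3(BJ)/def2-SVP in gas phase, and each further level discussed here is a single point on those geometries. Two questions are open. How high is the barrier to this step at each level, and how far does the number differ from one level to the next? What follows concerns this one saddle point and passes no judgement on any level. Throughout, unless the sentence names something else, read every energy as electronic energy at B3LYP-D3(BJ)/def2-SVP in the gas phase and every barrier as measured from the reactant at its lowest located minimum.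

The dispersion term comes up for separate treatment.

At B3LYP-D3(BJ)/def2-SVP, in electronic energy, the D3(BJ) dispersion term moves the barrier, counted from the reactant at its lowest located minimum, by 0.3 kcal/mol: the two values count as about the same.

Next comes another functional on the same basis set, and from B3LYP-D3(BJ)/def2-SVP to PBE0-D3(BJ)/def2-SVP//B3LYP-D3(BJ)/def2-SVP the barrier, counted from the reactant at its lowest located minimum, rises by 3.2 kcal/mol; both barriers are in electronic energy in the gas phase. That functional then receives a new basis set, and from B3LYP-D3(BJ)/def2-SVP to PBE0-D3(BJ)/def2-TZVP//B3LYP-D3(BJ)/def2-SVP the barrier, counted from the reactant at its lowest located minimum, rises by 5.2 kcal/mol; both barriers are in electronic energy in the gas phase. A third functional, with a basis set of its own, closes the series, and from B3LYP-D3(BJ)/def2-SVP to ωB97X-D/6-311+G(d,p)//B3LYP-D3(BJ)/def2-SVP the barrier, counted from the reactant at its lowest located minimum, rises by 8.9 kcal/mol; both barriers are in electronic energy in the gas phase.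

How high, then, are the barriers themselves? On the geometries optimised at B3LYP-D3(BJ)/def2-SVP, the saddle point's and those of the minima on both sides, the barrier in electronic energy above the reactant at its lowest located minimum in the gas phase comes to 14.7 kcal/mol at B3LYP-D3(BJ)/def2-SVP, 15.0 kcal/mol at B3LYP/def2-SVP, 17.9 kcal/mol at PBE0-D3(BJ)/def2-SVP, 19.9 kcal/mol at PBE0-D3(BJ)/def2-TZVP and 23.6 kcal/mol at ωB97X-D/6-311+G(d,p).

The same series of levels can be asked about the two ends of the path. What energy separates the amine oxide on the left from the open-chain structure on the right? The calculation arrives at a reaction energy of -13.0 kcal/mol in electronic energy between the reactant and the product, each at its lowest located minimum at B3LYP-D3(BJ)/def2-SVP in the gas phase. Next in the series stands a reaction energy of -15.1 kcal/mol in electronic energy between the reactant and the product, each at its lowest located minimum at B3LYP/def2-SVP//B3LYP-D3(BJ)/def2-SVP in the gas phase. The series continues with a reaction energy of -12.2 kcal/mol in electronic energy between the reactant and the product, each at its lowest located minimum at PBE0-D3(BJ)/def2-SVP//B3LYP-D3(BJ)/def2-SVP in the gas phase, and then with a reaction energy of -9.7 kcal/mol in electronic energy between the reactant and the product, each at its lowest located minimum at PBE0-D3(BJ)/def2-TZVP//B3LYP-D3(BJ)/def2-SVP in the gas phase. It ends with a reaction energy of -9.4 kcal/mol in electronic energy between the reactant and the product, each at its lowest located minimum at ωB97X-D/6-311+G(d,p)//B3LYP-D3(BJ)/def2-SVP in the gas phase.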